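In the reaction `C/[C:8](=[N:3]\c1ccccc1F)[O:1][c:7]1ccccc1>>C[C:8]([N:3](c1ccccc1F)[c:7]1ccccc1)=[O:1]`, the reactant carries a methyl group on C8, and C8 is bonded to two further atoms, N3 by a double bond and O1 by a single bond. As drawn, from left to right, this step is a Chapman rearrangement. O1 bears an unsubstituted phenyl ring, attached through the ring carbon C7, and the reactant is an aryl imidate. N3 bears a second aromatic ring, a fluorophenyl group whose fluorine stands on the ring carbon next to the one bonded to N3. Both ring carbons next to C7 carry hydrogen. Four atoms take part in the bond changes, and in the reactant they form the open chain C7, O1, C8, N3, with C7 and N3 at its two ends. C7-N3 forms and C7-O1 breaks, and C7 passes from O1 to N3. O1-C8 rises to a double bond, and C8-N3 drops to a single bond. The product is a diaryl acetamide and an isomer of the reactant. In the product, O1 is a carbonyl oxygen bonded to C8 alone, and N3 is bonded to three carbons: C8, C7 and the carbon of the fluorophenyl ring. Neither structure has a formal charge on any atom. The structures are the gas-phase ones throughout, and a solvent model is laid on them in single-point calculations; all barriers rest on electronic energies from B3LYP-D3(BJ)/def2-SVP; as its zero a barrier has the reactant at its lowest located minimum. In the gas phase this step's barrier is 42.1 kcal/mol; in a conductor-like polarizable continuum model of acetonitrile it is 41.1 kcal/mol: the change of medium shifts the barrier by -1.0 kcal/mol. In the class as counted, 151 steps, this change of medium moves the barrier by -2.1 kcal/mol in the median; -3.5 kcal/mol to -1.1 kcal/mol covers eight of ten steps; this step is one of the counted; it lies above that span. For a further step that belongs to this class, the barrier in the conductor-like model of acetonitrile is estimated as the one in the gas phase less 2.1 kcal/mol; that estimate has a margin of 1.4 kcal/mol (so far does the span reach from its median); what the margin covers is the shift's spread among the counted steps, not a model's error; with 1.4 kcal/mol of margin on 2.1 kcal/mol, eight cases of ten share the sign of the shift, while its size runs from -3.5 kcal/mol to -1.1 kcal/mol. Worked through for this step, 42.1 kcal/mol less 2.1 kcal/mol equals 40.0 kcal/mol, and the calculation in the conductor-like model of acetonitrile has 41.1 kcal/mol, so that 1.1 kcal/mol lies between the two, inside the margin; the barrier in the gas phase, left as it is, lies 1.0 kcal/mol from the value computed in the conductor-like model of acetonitrile: nearer than the rule's estimate; a step past the span's end nearer the median may still be inside the margin, which goes by the longer side.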